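Student: When ethoxide meets this epoxide, what happens at the ring carbon, and how high is the climb?

Tutor: Start with the drawn structures, `CC[O-:4]` and `COC[C@H]1[CH2:1][O:8]1`. The anion carries its formal negative charge on an oxygen that sits on an ethyl group. The other molecule holds a three-membered ring made of one oxygen and two carbons. One ring carbon is a methylene; the other is a stereocentre that bears a methoxymethyl group. To keep the names straight, partner A is `CC[O-:4]`, which bears O4, and partner B is `COC[C@H]1[CH2:1][O:8]1`, which bears C1 and O8. The labelled reaction is `CC[O-:4].COC[C@H]1[CH2:1][O:8]1>>CC[O:4][CH2:1][C@H](COC)[O-:8]`.

Now compare the two sides. O4-C1 forms, and C1-O8 breaks, so the ring opens at its methylene carbon and the formal negative charge ends on O8. The stereocentre keeps all four of its neighbours.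

That leaves several questions open. How close has O4 come to C1 at the saddle point, and how long is the ring bond there? From which direction does O4 approach, as seen from O8? Where between the two ends does the saddle point lie?

Take the distances. The ring bond starts from C1-O8 at 1.44 Å at the reactant end of the path. In the optimised saddle point, O4-C1 at the transition state, 2.16 Å, is longer than C1-O8, 1.77 Å. The new bond ends as O4-C1 at 1.43 Å at the product end of the path. On the direction of approach, the three atoms make an angle O4-C1-O8 of 166° at the transition state.

For how far each bond has come we need a measure: by bond order is meant the Wiberg bond order in the IAO basis, by charge the IAO charge, at B3LYP-D3(BJ)/ma-def2-SVP (with p functions on hydrogen). By that measure O4-C1 has made 28% of its change in bond order at the transition state, and C1-O8 has made 40% of its change in bond order. As for the place of the saddle point, the transition state is early, and as for the shape, the path runs in one stage.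

Which partner hands over electrons? The computed charges say that partner A has given up 0.26 e of charge at the transition state. On the atoms themselves, O4 goes from a charge of -1.01 e on O4 at the reactant end of the path to a charge of -0.80 e on O4 at the transition state. The ring oxygen goes from a charge of -0.47 e on O8 at the reactant end of the path to a charge of -0.69 e on O8 at the transition state.

Only now your second question, the height. A convention comes with it: unless something else is named, an energy here is a free energy (harmonic, 1 atm) at ωB97M-V/def2-TZVP on geometries from B3LYP-D3(BJ)/ma-def2-SVP (with p functions on hydrogen) in a conductor-like polarizable continuum model of methanol, and a barrier is counted from the separated molecules; the geometries were optimised in that medium too. The calculation finds a barrier of 22.5 kcal/mol in free energy (harmonic, 1 atm) above the separated molecules at ωB97M-V/def2-TZVP//B3LYP-D3(BJ)/ma-def2-SVP (with p functions on hydrogen) in a conductor-like polarizable continuum model of methanol. How does that figure depend on the functional? The answer is that on the geometries optimised at B3LYP-D3(BJ)/ma-def2-SVP (with p functions on hydrogen), the saddle point's and those of the minima on both sides, the barrier in free energy (harmonic, 1 atm) above the separated molecules in a conductor-like polarizable continuum model of methanol comes to 22.5 kcal/mol at B3LYP-D3(BJ)/ma-def2-SVP (with p functions on hydrogen), 19.9 kcal/mol at B3LYP-D3(BJ)/def2-TZVP, 25.7 kcal/mol at M06-2X/def2-TZVP, 23.5 kcal/mol at ωB97X-D/def2-TZVP and 22.5 kcal/mol at ωB97M-V/def2-TZVP. And where does the step end? With the ring open and the charge on O8, the step closes with a -15.9 kcal/mol reaction energy in free energy (harmonic, 1 atm) between the separate, relaxed molecules of the two sides at ωB97M-V/def2-TZVP//B3LYP-D3(BJ)/ma-def2-SVP (with p functions on hydrogen) in a conductor-like polarizable continuum model of methanol.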